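Start with the groups around the reacting atoms in `Fc1c(F)c(F)c(/[CH:3]=[CH:8]/[CH2:7][O:4][C:1]#[N:5])c(F)c1F>>Fc1c(F)c(F)c([C@@H:3]([N:5]=[C:1]=[O:4])[CH:8]=[CH2:7])c(F)c1F`. On the left, C3 carries one hydrogen and a pentafluorophenyl ring, and a double bond, drawn trans, joins it to C8. C8 carries one hydrogen and is bonded to C7. C7 is a methylene carbon that holds the oxygen O4. O4 is bonded in turn to C1, and C1 is the carbon of a cyano group, with a triple bond to N5. Read outward from the ring, the chain runs C3, C8, C7, O4, C1, N5, and its only substituents are that ring and the hydrogens. The aromatic ring has six carbons: one holds C3 and the other five each hold a fluorine, so a fluorine-bearing carbon stands on either side of the carbon attached to C3.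

As drawn, from left to right, this step is a [3,3]-sigmatropic rearrangement of an allylic cyanate or thiocyanate to an isocyanate or isothiocyanate.

Here the allylic cyanate is the molecule on the left and the isocyanate is the molecule on the right. One molecule goes in and one comes out, with the same atoms. N5-C3 forms as a new bond, and O4-C7 breaks in the same step. The carbon chain changes its bonding as well: C8-C3 drops to a single bond, and C7-C8 rises to a double bond. At the other end of the reacting atoms, C1-O4 rises to a double bond, and N5-C1 goes from a triple bond to a double bond.

On the right, C3 carries four different groups: its hydrogen, the pentafluorophenyl ring, N5 of the isocyanate group and C8 of a vinyl group. It is therefore a stereocentre, drawn as one hand, whereas the molecule on the left has no stereocentre. C7 is still a methylene carbon, now at the end of the vinyl group. O4 is now bonded to C1 alone. The bonds of the aromatic ring are the same on both sides as drawn, and all five fluorines stay in place. At the saddle point the reacting atoms C3, C8, C7, O4, C1 and N5 form a ring of six atoms.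

How far a bond has come means the share that it has made of its change in Wiberg bond order between the path's two ends; energies are electronic, at B3LYP-D3(BJ)/def2-SVP, in the gas phase, counted from the minimum at the reactant end of the path. This step's barrier is 13.5 kcal/mol and its reaction energy -25.6 kcal/mol. At the saddle point N5-C3 measures 2.47 Å (bond order 0.16) and O4-C7 measures 2.09 Å (bond order 0.30). 40%: so far, on the mean, the two forming and breaking bonds have come at the saddle point; over 162 steps of the class, computed alike, the median is 38%, and the middle eight tenths run from 34% to 41%: this step lies at the upper edge of that span, within a point of its end. Halved at the median of their reaction energies, -29.8 kcal/mol, these steps show a median of 36% at the saddle points of the more downhill half and of 40% in the other half: in this class the bonds have come less far at the saddle points of the more downhill steps; this step is of the less downhill half. Beside two other classes computed alike, from the most downhill on, each with its median reaction energy and the median of how far the bonds have come at its saddle points: 120 steps of the kind a 1,3-dipolar cycloaddition of an azomethine imine to an alkene: -37.5 kcal/mol, 31%; this step's own class, 162 steps: -29.8 kcal/mol, 38%; 210 steps of the kind a Diels-Alder reaction of an azine with an alkene: -7.0 kcal/mol, 42%. On a next step of this step's class allow for 4 points to either side of the class's median: eight of ten or more of its steps lie within that; less far the more downhill that next step is. At the more reliable ωB97M-V/def2-TZVP the median reaction energy for the Diels-Alder reaction of an azine with an alkene would be about -13 kcal/mol in place of -7.0 kcal/mol.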